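Can you take me through this step bond by bond, from the two molecules to the ring: `C=C[C:7]#[N+:2][O-:1].CN(C)C(=O)[C:4]#[N:3]>>C=C[c:7]1[n:2][o:1][c:4](C(=O)N(C)C)[n:3]1`?

Start with the bonds. Two have to form, C7-N3 and O1-C4. No bond breaks in the drawing: C7-N2 and N3-C4 are triple in the reactants and ring bonds in the product, and N2-O1 is a ring bond there too. The product is a five-membered ring. C7 carries a vinyl group and C4 carries the dimethylamide group.

As drawn, from left to right, this step is a 1,3-dipolar cycloaddition of a nitrile oxide to a nitrile.

Partner A is `C=C[C:7]#[N+:2][O-:1]`, which bears O1, N2 and C7, and partner B is `CN(C)C(=O)[C:4]#[N:3]`, which bears N3 and C4.

That leaves several open questions. How long are the two new bonds at the transition state, and how far has each come? Does one change first? Does either partner give electrons to the other? What does it cost to bend each partner into shape? How high is the barrier, and where does the step end?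

Take the lengths now. The optimised structure has 1.99 Å for C7-N3 and 2.27 Å for O1-C4 at the transition state. The finished ring has C7-N3 at 1.38 Å at the product end of the path and O1-C4 at 1.35 Å.

For how far each bond has come, we need a scale: the charges are IAO charges and the bond orders are of Wiberg's kind, in the IAO basis, at B3LYP-D3(BJ)/def2-SVP. On that scale, the calculation has a C7-N3 bond order of 0.35 at the transition state and an O1-C4 bond order of 0.20. C7-N3 stands at 29% of its change in bond order, and O1-C4 stands at 17% of its change in bond order. On average the two forming bonds stand at 23% of their change in bond order, and the transition state is early.

The bonds already present belong in this view as well, with an N2-O1 bond order of 1.36 at the transition state, a C7-N2 bond order of 2.03 and an N3-C4 bond order of 2.58.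

Now the sequence. Along the path C7-N3 changes before O1-C4. Seen over the whole path, along the path the bonds change in one stage.

Next, the flow of electrons between the partners. The computed charges come to a net charge of 0.00 e on partner A at the transition state and a net charge of 0.00 e on partner B at the transition state.

Now we can turn to energies, and energies are given in electronic energy at M06-2X/def2-TZVP//B3LYP-D3(BJ)/def2-SVP in the gas phase, unless something else is named, and a barrier is counted from the separated molecules. Bending comes first: the electronic distortion energy of partner B at B3LYP-D3(BJ)/def2-SVP in the gas phase, 2.0 kcal/mol, is smaller than that of partner A, 21.6 kcal/mol. Once bent, the two partners meet with an electronic interaction energy of -16.8 kcal/mol between the two distorted partners at the transition state at B3LYP-D3(BJ)/def2-SVP in the gas phase.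

How high is the climb? The calculation gives a barrier in electronic energy above the separated molecules at M06-2X/def2-TZVP//B3LYP-D3(BJ)/def2-SVP in the gas phase that comes to 13.8 kcal/mol.

And where does the step end? The ring closes with a -54.9 kcal/mol reaction energy in electronic energy between the separate, relaxed molecules of the two sides at M06-2X/def2-TZVP//B3LYP-D3(BJ)/def2-SVP in the gas phase.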